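`c1coc(/[CH:4]=[CH:5]/[CH:7]=[CH2:3])c1.FC(F)[CH:2]=[O:9]`

What does exchanging the 2-furyl group on C4 for an acetyl group do to the barrier and the transition state of this cycloaddition?

The 2-furyl member runs as `c1coc(/[CH:4]=[CH:5]/[CH:7]=[CH2:3])c1.FC(F)[CH:2]=[O:9]>>FC(F)[C@H:2]1[CH2:3][CH:7]=[CH:5][C@H:4](c2ccco2)[O:9]1`, and the acetyl member has the diene `CC(=O)/[CH:4]=[CH:5]/[CH:7]=[CH2:3]` in place of the furyl diene. In both, the methylene end C3 of the diene meets the aldehyde carbon C2, and C4 at the other end of the diene meets the aldehyde oxygen O9. C3-C2 and C4-O9 form, C2-O9 drops to a single bond, C3-C7 and C5-C4 drop to single bonds, C7-C5 rises to a double bond, and a six-membered ring closes. The group that varies sits on C4, an atom that gains a bond. The difluoromethyl group sits on C2, which also gains a bond, and it is common to both members.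

From the structures one would expect the diene to supply electrons and the aldehyde to accept them. The forecaster reasoned that C4 would take on partial positive character, and it reasoned that the group on C4 would decide the barrier. The 2-furyl ring should donate into the diene and should delocalize that charge. The acetyl group should withdraw electron density from the diene and should destabilize the cationic character at C4. The forecaster expected the 2-furyl member to have the lower barrier, and it expected a gap typical of switching a strong donor for a strong acceptor at that carbon.

Unless something else is named, barriers are counted from the separated molecules and given in electronic energy, in the gas phase, at ωB97M-V/def2-TZVP//B3LYP-D3(BJ)/def2-SVP. The blind forecast that the 2-furyl member would have the lower barrier holds: the barrier in electronic energy above the separated molecules at ωB97M-V/def2-TZVP//B3LYP-D3(BJ)/def2-SVP in the gas phase for the 2-furyl member, 17.1 kcal/mol, is lower than that for the acetyl member, 20.0 kcal/mol. In the calculation, the barrier in electronic energy above the separated molecules at ωB97M-V/def2-TZVP//B3LYP-D3(BJ)/def2-SVP in the gas phase of the acetyl member lies 2.9 kcal/mol above that of the 2-furyl member. On the size of that gap, the blind forecast of 7.0 kcal/mol for the gap by which the 2-furyl member would lie below the other, both barriers taken in electronic energy above the separated molecules at ωB97M-V/def2-TZVP//B3LYP-D3(BJ)/def2-SVP in the gas phase, came out 4.1 kcal/mol too large.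

Now for the transition states. At each one the reacting atoms form a ring of six atoms, and each is exo. By bond order is meant the Wiberg bond order in the IAO basis, by charge the IAO charge, at B3LYP-D3(BJ)/def2-SVP. The transition state is early in both members.

The varied group stands on C4. The bond to ask about is C4-O9, set beside C3-C2 at the far side of the ring. At the transition state of the 2-furyl member, C3-C2 is further along than C4-O9, and at the transition state of the acetyl member, C3-C2 is further along than C4-O9. The evenness of the two forming bonds comes next: the synchronicity at the transition state of the 2-furyl member, 0.61, is smaller than that at the transition state of the acetyl member, 0.77.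

C4 itself shows -0.03 e on C4 at the transition state of the 2-furyl member and -0.05 e on C4 at the transition state of the acetyl member. At O9, its partner in the forming bond, the charge on O9 at the transition state of the acetyl member, -0.46 e, is more positive than that at the transition state of the 2-furyl member, -0.49 e. The two members are about the same in the mean share of their change in bond order that the two forming bonds have made, the charge on C3 and the charge on C2, all at the transition state.

For the end of the step, the reaction energy in electronic energy between the separate, relaxed molecules of the two sides at ωB97M-V/def2-TZVP//B3LYP-D3(BJ)/def2-SVP in the gas phase for the acetyl member, -31.7 kcal/mol, is lower than that for the 2-furyl member, -30.6 kcal/mol. Finally, the barrier in electronic energy above the separated molecules at B3LYP-D3(BJ)/def2-SVP in the gas phase for the 2-furyl member, 10.9 kcal/mol, is lower than that for the acetyl member, 13.3 kcal/mol.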